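`C[C:4](C)=[C:5]1[O:9]C(=O)[CH2:8]1`

Two bonds carry this rearrangement as drawn: C8-C4 forms and C8-C5 breaks. The reactant `C[C:4](C)=[C:5]1[O:9]C(=O)[CH2:8]1` is a four-membered lactone. In its ring C5 is bonded to the ring oxygen O9 and to the methylene carbon C8, and it holds an exocyclic double bond to C4, the carbon that bears the two methyl groups. The product `C[C:4]1(C)[C-:5]=[O+:9]C(=O)[CH2:8]1` is a five-membered ring. There C4 has become a ring member, joined to C8 on one side and to C5 on the other, while C5 is drawn with a formal negative charge and O9 with a formal positive charge. The methylene carbon therefore leaves C5 and arrives at the neighbouring carbon C4, and the carbonyl group attached to C8 stays attached to it throughout. In the drawn structures C5-C4 drops to a single bond and C5-O9 rises to a double bond. The three atoms C8, C5 and C4 make up the three-membered ring of reacting atoms at the transition state.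

Several matters are open when only the structures are in view. How high is the barrier for moving a carbon from one neighbour to the next in this way? Where on the path does the transition state lie? What do the two bonds to C8 look like at the start of the stretch, and what do they look like near the top? Does the path hold any halt on the way?

Two conventions are needed for what follows. For the energies, what follows is electronic energy at B3LYP-D3(BJ)/def2-SVP in the gas phase wherever nothing else is named, with each barrier counted from the minimum at the reactant end of the path. For the bonds, by bond order is meant the Wiberg bond order in the IAO basis, by charge the IAO charge.

The place to begin is the reactant end of the stretch, with attention on the distance from C8 to each of its two partners. The calculation finds that at 1% of the stretch of the path in which the bonds change the electronic energy at B3LYP-D3(BJ)/def2-SVP in the gas phase is 52.6 kcal/mol above the minimum at the reactant end of the path, with C8-C4 at 2.28 Å (bond order 0.05), C8-C5 at 1.56 Å (0.95).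

The next thing to look at is the same pair of distances and bond orders close to the top of the profile. There, at 51% of that stretch the energy is 76.7 kcal/mol, with C8-C4 at 1.92 Å (bond order 0.50), C8-C5 at 1.85 Å (0.49).

On the location of the saddle point, the transition state comes at 49% of the stretch of the path in which the bonds change. As a description of its character, judged by how far the bond changes have come, the transition state is central. The two bonds to C8 each have a computed midpoint: C8-C4 reaches half of its change at 50% of the stretch of the path in which the bonds change, and C8-C5 reaches half of its change at 49% of that stretch. As to a halt on the way, the path has a single stage.

What remains is the height of the climb. The path's own level yields a barrier of 76.8 kcal/mol in electronic energy above the minimum at the reactant end of the path at B3LYP-D3(BJ)/def2-SVP in the gas phase. A single-point energy on the same geometries gives a barrier of 71.7 kcal/mol in electronic energy above the minimum at the reactant end of the path at ωB97M-V/def2-TZVP//B3LYP-D3(BJ)/def2-SVP in the gas phase.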